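`[H]/N=[C:2](\C(C)=O)[C:5](=[O:4])[NH2:1]`

You start at C2: it carries an acetyl group and a double bond to an imine nitrogen with one hydrogen, and its third neighbour is the amide carbon C5: `[H]/N=[C:2](\C(C)=O)[C:5](=[O:4])[NH2:1]>>[O+:4]#[C-:5].[H]/N=[C:2](\C(C)=O)[NH2:1]`. A class here gathers steps in which the same bonds change; in this step a carbon-nitrogen bond forms, a carbon-carbon bond breaks, a carbon-nitrogen bond breaks and a carbon-oxygen double bond becomes a triple bond; its fellow members are steps that start from one molecule, from a public data set, recomputed here. The sorting looks at the changing bonds and at which of them share an atom, at nothing beyond in the molecule; the members hold up to 10 non-hydrogen atoms.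

Now look at the single molecule on the left. What is it? An amide whose carbonyl carbon C5 is bonded to the amino nitrogen N1, the oxygen O4 and C2, next to an imine carbon that also bears the acetyl group. Every bond at C5 has a part in this step. Which bonds break? C5-C2 breaks and C5-N1 breaks, in the same step. What is the new bond? C2-N1 forms, between two atoms that are both bonded to C5 in the reactant. Where does that put the reacting atoms at the saddle point? C2, C5 and N1 form a three-membered ring there, and O4 lies outside it. What becomes of C5 and O4? They make up carbon monoxide: C5-O4 rises to a triple bond, drawn with a formal negative charge on C5 and a formal positive charge on O4. The other product has N1 on C2, and C2 now bears two nitrogens.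

Both barriers count from the minimum at the reactant end of the path, at B3LYP-D3(BJ)/def2-SVP, with geometries and harmonic frequencies of that level, as an ideal gas at 298.15 K and 1 atm; in this class one molecule passes through the saddle point. A free energy of activation holds more than the electronic barrier: the changes in zero-point energy and thermal enthalpy, and the entropy change times minus the temperature. This step's barrier is 94.2 kcal/mol in electronic energy and 91.0 kcal/mol in free energy: a correction of -3.2 kcal/mol. Among 61 steps of this class the correction runs from -3.4 kcal/mol to -1.4 kcal/mol in four cases of five, with -2.4 kcal/mol as its median; the step told here lies inside that range. For a further step of the class: its electronic barrier less 2.4 kcal/mol, margin 1.0 kcal/mol: enough in at least four of five counted steps. What the median correction gives here, 91.8 kcal/mol, misses the computed 91.0 kcal/mol by 0.8 kcal/mol: inside the margin.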